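In the reactant `C[Se@:6](=[O:4])[CH2:5][CH2:2]c1ccco1`, the selenium atom Se6 is a stereocentre as drawn and bears a methyl group, the oxygen O4 and the methylene carbon C5. C5 is joined to the neighbouring carbon C2, which bears H2, one other hydrogen and a furan ring. The furan is a five-membered ring of four carbons and one oxygen, and C2 is attached to it at the ring carbon next to the ring oxygen. The chain O4, Se6, C5, C2, H2 links the oxygen to the hydrogen through three atoms. The reaction as drawn is `C[Se@:6](=[O:4])[CH2:5][CH2:2]c1ccco1>>C[Se:6][OH:4].c1coc([CH:2]=[CH2:5])c1`. As drawn, from left to right, this step is a selenoxide syn elimination.

One molecule gives two. H2 is bonded to C2 in the reactant and to O4 in the product, so H2-C2 breaks and H2-O4 forms. C5-Se6 also breaks, which separates the selenium fragment from the carbon chain. Se6-O4 drops to a single bond, and C2-C5 rises to a double bond. The methyl group on Se6 and the furan ring hold none of the bonds that change. At the saddle point the reacting atoms form a ring of five atoms, in the sequence H2, O4, Se6, C5, C2. The two bonds that break, the bond that forms and the two bonds that change order are the five edges of this ring. New in `C[Se:6][OH:4]` is a hydroxyl group, made of O4 and the former H2, on a selenium that now bears only this group and the methyl group. New in `[CH2:5]=[CH:2]c1ccco1` is a vinyl group on the furan ring, with C2 bearing one hydrogen and C5 a methylene end.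

Both barriers count from the reactant at its lowest located minimum, at B3LYP-D3(BJ)/def2-SVP in the gas phase, with geometries and harmonic frequencies of that level; in this class one molecule passes through the saddle point. Added here is the change in zero-point energy, the energy that a molecule's vibrations keep even at absolute zero. 15.8 kcal/mol in electronic energy, 12.4 kcal/mol with zero-point energy: a correction of -3.4 kcal/mol. In the 69 reactions counted for this class the median correction is -3.6 kcal/mol, four in five from -3.9 kcal/mol to -3.3 kcal/mol. Taking 3.6 kcal/mol off the electronic barrier of each of these reactions gave the one with zero-point energy to within 0.3 kcal/mol in at least four cases in five: the margin to keep. 15.8 kcal/mol less 3.6 kcal/mol leaves 12.2 kcal/mol; computed: 12.4 kcal/mol; the gap, 0.2 kcal/mol, lies inside the margin. On the same geometries the more reliable ωB97M-V/def2-TZVP gives this step an electronic barrier of 23.1 kcal/mol.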